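`C/[N:7]=[N+:9](\C)[N-:1]C(=O)C(F)(F)F.Br[C:3]#[CH:6]>>C[N:7]1[N:9](C)[N:1](C(=O)C(F)(F)F)[C:3](Br)=[CH:6]1`

`C/[N:7]=[N+:9](\C)[N-:1]c1ccc(F)cc1.Br[C:3]#[CH:6]>>C[N:7]1[N:9](C)[N:1](c2ccc(F)cc2)[C:3](Br)=[CH:6]1`

The two reactions drawn here belong to one class: read from left to right, each is a 1,3-dipolar cycloaddition of an azimine to an alkyne.

One thing differs between the two drawings, and that is the group on N1. The trifluoroacetyl member carries a trifluoroacetyl group there, bonded to N1 through its carbonyl carbon. The 4-fluorophenyl member carries a 4-fluorophenyl group, bonded to N1 through the ring carbon opposite the fluorine. In both members the varied group sits directly on a reacting atom, one that gains a bond.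

The rest of the drawing is shared. Each azimine is a chain of three nitrogens, N7, N9 and N1. N7 bears a methyl group and is drawn with a double bond to N9. N9 bears a second methyl group and a formal positive charge. N1 is joined to N9 by a single bond and holds the formal negative charge. The partner in both members is the same small alkyne, with bromine on C3 and hydrogen on C6.

Two bonds form: N7-C6 and N1-C3. Nothing breaks outright. N7-N9 drops to a single bond, and C6-C3, drawn triple in the alkyne, is drawn double in the product.

Each product is a five-membered ring of three nitrogens and two carbons, with no formal charges. Methyl groups stand on N7 and N9, the varied group stays on N1, bromine stands on C3 and hydrogen on C6.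

The numbers compared are electronic energies in the gas phase; at 1.0 kcal/mol or less a gap counts as too close to call; each structure is the one optimised at B3LYP-D3(BJ)/def2-SVP, whatever the level of its energy; a barrier means, for both members, the height above the separated molecules. The trifluoroacetyl member comes to a barrier of 7.8 kcal/mol at B3LYP-D3(BJ)/def2-SVP, the 4-fluorophenyl member to one of 11.2 kcal/mol: the two lie 3.4 kcal/mol apart, and the trifluoroacetyl member has the lower barrier. At ωB97M-V/def2-TZVP the calculation gives 13.6 kcal/mol for the trifluoroacetyl member and 15.3 kcal/mol for the 4-fluorophenyl member: the two lie 1.7 kcal/mol apart, and the trifluoroacetyl member has the lower barrier. The trifluoroacetyl member's barrier moves by +5.8 kcal/mol from B3LYP-D3(BJ)/def2-SVP to ωB97M-V/def2-TZVP, the 4-fluorophenyl member's by +4.1 kcal/mol; the 4-fluorophenyl member's barrier less the trifluoroacetyl member's makes a gap of +3.4 kcal/mol before the change and of +1.7 kcal/mol after, a move of 1.7 kcal/mol. For the 354 pairs counted in this class, which 297 reactions make up, the median size of a barrier's move is 6.0 kcal/mol, that of a gap's move 0.5 kcal/mol; 1.6 kcal/mol or less is the move of eight gaps in ten; the order that is called at B3LYP-D3(BJ)/def2-SVP, in 213 pairs, stands at ωB97M-V/def2-TZVP in 187, is turned round in 1 and is too close to call in 25; this pair is one of those counted. With a further pair of the class in view, the gap at ωB97M-V/def2-TZVP is usually found within 1.6 kcal/mol of the gap at B3LYP-D3(BJ)/def2-SVP; against a gap's 0.5 kcal/mol, a barrier's own median move is 6.0 kcal/mol: twice as much or more; how true either level is lies outside these numbers. For this pair the gap's move is 1.7 kcal/mol: beyond the 1.6 kcal/mol that covers eight cases of ten; the trifluoroacetyl member has the lower barrier at B3LYP-D3(BJ)/def2-SVP and at ωB97M-V/def2-TZVP alike: the order holds.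

How often such an estimate holds was counted on some computed cases of the class; for further cases it may hold less often.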